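`N(=C(/C)c1c(O)ccc2c1oc(cc2)=O)/[NH:7][C:3](=S)[N:1]1[CH2:4][CH2:5][CH:8]([CH2:9]c2ccccc2)[CH2:6][CH2:2]1`

The ring C4-C5-C8-C6-C2-N1 is the part that moves, and you asked what that motion costs in energy. Here is the whole molecule: `N(=C(/C)c1c(O)ccc2c1oc(cc2)=O)/[NH:7][C:3](=S)[N:1]1[CH2:4][CH2:5][CH:8]([CH2:9]c2ccccc2)[CH2:6][CH2:2]1`. Read around the ring: N1 carries C3, which bears sulfur and links through N7 to the hydrazone arm and its coumarin, while C8 carries C9, the carbon of the benzyl group. N1 and C8 are the ring atoms that carry groups, and they face each other across the ring. The phenol hydroxyl on the coumarin sits beside the carbon that bears the hydrazone arm. What happens here is a piperidine ring passing out of its chair. Every bond stays in place throughout. Behind the energies and coordinates stands the neural network potential OrbMol v2. In the chair, C9 on C8 is equatorial.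

The forecaster began from the saturated ring and took the cyclohexane path as a baseline, with the chair passing through a strongly eclipsed region before dropping into a shallow twist-boat minimum. The forecaster then judged that N1, held almost flat by sharing its electrons with the carbon-sulfur double bond, already eased the torsion angles around it in the chair and carried no axial hydrogens, which ought to trim both the barrier and the end energy a little. The crowding of C2 and C4 against the sulfur and N7 looked present from the start and likely to change only a little in the twist form. The benzyl group on C8 seemed able to stay pseudo-equatorial at little cost, far from the thiocarbonyl group and from the coumarin hydrazone with its internal hydrogen bond. Dispersion between the phenyl ring and the ring hydrogens looked able to help a little further. The forecaster therefore settled on a barrier a little under the cyclohexane value and a somewhat lower endpoint.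

Turn now to the calculation. The potential was trained to match ωB97M-V in def2-TZVPD. The two minima are a chair and a twist-boat. The total pucker of the ring is 0.56 Å in the chair, 0.59 Å at the transition state and 0.76 Å in the twist-boat. At the transition state the sum of the three bond angles at N1 comes to 359°; it is about 360° in the chair and about 360° in the twist-boat. The twist about C3-N1 (zero when flat) is about 5° in the transition state. Those are the shapes, and the energies come next. Barriers count from the starting form, as gas-phase electronic energy. The answer to your question is a saddle point 7.0 kcal/mol above the start. The barrier is that of one starting conformer. The guess for the barrier, 9.3 kcal/mol, was 2.3 kcal/mol too high. The second minimum sits 2.6 kcal/mol above the first. On end minus start the forecaster said 4.4 kcal/mol, which is 1.8 kcal/mol too high. That leaves 4.4 kcal/mol for the reverse step. The inverted chair lies beyond this step and was left out.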